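Bonds to make and to break, read from `Cl[C:6]#[N+:2][O-:9].CC(C)(Br)[CH:7]=[O:3]>>CC(C)(Br)[C@H:7]1[O:9][N:2]=[C:6](Cl)[O:3]1`: C6-O3 forms, O9-C7 forms, and the drawing has nothing cut outright. Every atom keeps the neighbours it starts with and picks up at most one new one.

On the left, C6 carries the chlorine and is joined to N2, which carries O9. N2 has the formal plus charge and O9 the formal minus. In the other molecule, C7 keeps its hydrogen, holds O3, and is attached to the carbon with the bromine and the two methyl groups. O3-C7 drops to a single bond. C6-N2 is drawn triple on the left and double on the right. The formal charges are gone on the right. The new ring as drawn has five atoms, in the order C7, O9, N2, C6, O3.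

As drawn, from left to right, this step is a 1,3-dipolar cycloaddition of a nitrile oxide to a carbonyl group.

At the saddle point the reacting atoms form a ring of five atoms. That saddle point and the minima on both sides were optimised at B3LYP-D3(BJ)/def2-SVP, and every other level in these notes is a single point on those geometries. Open questions: how high is the barrier on these structures, and how far does that number differ from one level to the next? And what happens to the reaction energy on the same structures?

Here the level is B3LYP-D3(BJ)/def2-SVP in the gas phase, energies are told in electronic energy and a barrier is measured from the separated molecules, save where something else is named. The geometry's own starting mark is a barrier that comes to 5.4 kcal/mol in electronic energy above the separated molecules at B3LYP-D3(BJ)/def2-SVP in the gas phase. Now the other levels, one name at a time. On the same structures, the step has a barrier that comes to 11.4 kcal/mol in electronic energy above the separated molecules at B3LYP/def2-SVP//B3LYP-D3(BJ)/def2-SVP in the gas phase. Turning to the basis sets, the calculation has a barrier that comes to 3.1 kcal/mol in electronic energy above the separated molecules at B3LYP-D3(BJ)/6-31G(d)//B3LYP-D3(BJ)/def2-SVP in the gas phase. The next basis set in the list brings a barrier that comes to 7.8 kcal/mol in electronic energy above the separated molecules at B3LYP-D3(BJ)/def2-TZVP//B3LYP-D3(BJ)/def2-SVP in the gas phase. The other functional name on my list comes with a barrier that comes to 7.9 kcal/mol in electronic energy above the separated molecules at ωB97M-V/def2-TZVP//B3LYP-D3(BJ)/def2-SVP in the gas phase.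

Now the reaction energies, in the same order. Start with a -40.5 kcal/mol reaction energy in electronic energy between the separate, relaxed molecules of the two sides at B3LYP-D3(BJ)/def2-SVP in the gas phase. Next comes a -34.7 kcal/mol reaction energy in electronic energy between the separate, relaxed molecules of the two sides at B3LYP/def2-SVP//B3LYP-D3(BJ)/def2-SVP in the gas phase. Then there is a -45.7 kcal/mol reaction energy in electronic energy between the separate, relaxed molecules of the two sides at B3LYP-D3(BJ)/6-31G(d)//B3LYP-D3(BJ)/def2-SVP in the gas phase. After that stands a -37.3 kcal/mol reaction energy in electronic energy between the separate, relaxed molecules of the two sides at B3LYP-D3(BJ)/def2-TZVP//B3LYP-D3(BJ)/def2-SVP in the gas phase. The list closes with a -49.3 kcal/mol reaction energy in electronic energy between the separate, relaxed molecules of the two sides at ωB97M-V/def2-TZVP//B3LYP-D3(BJ)/def2-SVP in the gas phase.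

Back to the barrier: how far does each level stand from the geometry's own number? Same order again, for my later self. In electronic energy in the gas phase, the change from B3LYP-D3(BJ)/def2-SVP to B3LYP/def2-SVP//B3LYP-D3(BJ)/def2-SVP raises the barrier, counted from the separated molecules, by 6.0 kcal/mol. On the basis-set side, in electronic energy in the gas phase, the change from B3LYP-D3(BJ)/def2-SVP to B3LYP-D3(BJ)/6-31G(d)//B3LYP-D3(BJ)/def2-SVP lowers the barrier, counted from the separated molecules, by 2.3 kcal/mol. Going on through the basis sets, in electronic energy in the gas phase, the change from B3LYP-D3(BJ)/def2-SVP to B3LYP-D3(BJ)/def2-TZVP//B3LYP-D3(BJ)/def2-SVP raises the barrier, counted from the separated molecules, by 2.4 kcal/mol. Closing the list, in electronic energy in the gas phase, the change from B3LYP-D3(BJ)/def2-SVP to ωB97M-V/def2-TZVP//B3LYP-D3(BJ)/def2-SVP raises the barrier, counted from the separated molecules, by 2.5 kcal/mol.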